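At the reactant end of the path stands one open-chain molecule, and the step as drawn, with labels on the reacting atoms, is `CC/[C:8](=[N:5]\C)[N-:4][N+:6]#[C:2]c1ccccc1>>CC[c:8]1[n:5](C)[c:2](-c2ccccc2)[n:6][n:4]1`. The step drawn here, read from left to right, is a ring closure of an N-imidoyl nitrile imine to a 4H-1,2,4-triazole.

Read the reactant along its chain. An ethyl group sits on C8, and C8 is doubly bonded to N5, which carries a methyl group. C8 is also singly bonded to N4, which bears a formal negative charge. N4 is joined to N6, which bears a formal positive charge, and N6 is triply bonded to C2, which carries the phenyl group. The molecule as a whole is neutral. The reacting atoms thus run from N5 through C8, N4 and N6 to C2.

The product, `CC[c:8]1[n:4][n:6][c:2](-c2ccccc2)[n:5]1C`, holds a five-membered ring and has no formal charges. The ethyl, methyl and phenyl groups stay on the atoms that carried them in the chain. C2-N5 is the one new bond, and it closes the ring; the drawing shows no bond breaking.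

In what comes, by bond order is meant the Wiberg bond order in the IAO basis, by charge the IAO charge. Written with localised double bonds, the ring shows C8-N5 dropping to a single bond and N4-C8 rising to a double bond, while C2-N6, a triple bond in the reactant, is drawn double.

What the structures leave open is the course of the energy along this closure, and for that the account turns to the calculation. For the energies, unless the sentence names something else, read every energy as electronic energy at B3LYP-D3(BJ)/def2-SVP in the gas phase and every barrier as measured from the minimum at the reactant end of the path.

The atoms to watch are C2 and N5. 2% of the way along the stretch of the path in which the bonds change, the electronic energy at B3LYP-D3(BJ)/def2-SVP in the gas phase lies 4.1 kcal/mol above the minimum at the reactant end of the path; C2-N5 measures 2.63 Å (bond order 0.11).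

Where does the transition state lie? 15% of the stretch of the path in which the bonds change lies before the transition state.

How far has the bond change come there? Judged by how far the bond change has come at the transition state, 11% (under 40% early, over 60% late), the transition state is early; the per cent of the stretch says where it lies on the way, which is another measure.

How high is the saddle point? The calculation finds a 4.5 kcal/mol barrier above the minimum at the reactant end of the path, in electronic energy at B3LYP-D3(BJ)/def2-SVP in the gas phase. Beside it stands a 3.6 kcal/mol barrier above the minimum at the reactant end of the path, in electronic energy at ωB97M-V/def2-TZVP//B3LYP-D3(BJ)/def2-SVP in the gas phase.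

The path runs in one stage.

Where on the stretch does the new bond reach the midpoint of its change? C2-N5 reaches half of its change at 56% of the stretch of the path in which the bonds change.

The next point to read is again on C2-N5. 73% of the way along the stretch of the path in which the bonds change, the electronic energy at B3LYP-D3(BJ)/def2-SVP in the gas phase lies 17.1 kcal/mol below the minimum at the reactant end of the path; C2-N5 measures 1.77 Å (bond order 0.86). From the point at 73% of that stretch the energy has 37.9 kcal/mol yet to fall to the minimum at the product end of the path. For the step as drawn, the calculation gives a -55.0 kcal/mol reaction energy between the minima at the two ends of the path, in electronic energy at B3LYP-D3(BJ)/def2-SVP in the gas phase. On the same geometries the more reliable ωB97M-V/def2-TZVP gives this step a reaction energy of -63.4 kcal/mol.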